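`Cl[C:9]1=[CH:1]C[CH:5]=[CH:7]1.Clc1ccccc1[CH:2]=[O:8]`

Let us begin with what sits on and around the atoms that are going to react. On the left of the board we have a five-membered carbon ring with two double bonds, one between C9 and C1, the other between C5 and C7. C9 carries a chlorine, and C9 is bonded to C7, so the chlorine stands one atom away from the ring end C1. C1 and C5, the two ends of the diene, each carry one hydrogen, and a methylene carbon bridges them. The partner is an aldehyde: C2 is double-bonded to O8 and carries a hydrogen and a benzene ring, and that ring has a chlorine on the carbon next to the one attached to C2. Here is the whole step as drawn: `Cl[C:9]1=[CH:1]C[CH:5]=[CH:7]1.Clc1ccccc1[CH:2]=[O:8]>>Clc1ccccc1[C@H:2]1[C@@H:5]2C[C@@H:1]([C:9](Cl)=[CH:7]2)[O:8]1`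

Reading across, we see that two bonds form, C5-C2 and C1-O8. C2-O8 drops to a single bond. C9-C1 drops to a single bond, C5-C7 drops to a single bond, and C7-C9 rises to a double bond. The methylene carbon still bridges C1 and C5 in the product, and both chlorines stay where they were. The step drawn here, read from left to right, is a hetero-Diels-Alder reaction of a diene with a heterodienophile. The transition state we are discussing is endo, and its reacting atoms form a ring of six atoms.

So how high is this saddle point, and which figure do we write down as its barrier? One saddle point can be quoted as several numbers, all of them correct, so we state our terms. Here the level is ωB97M-V/def2-TZVP//B3LYP-D3(BJ)/def2-SVP in the gas phase, energies are told in electronic energy and a barrier is measured from the separated molecules, save where something else is named. On those terms, the calculation finds a barrier of 18.4 kcal/mol at ωB97M-V/def2-TZVP//B3LYP-D3(BJ)/def2-SVP in the gas phase, in electronic energy, above the separated molecules.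

What stands beside that figure? We put the whole row on the board. Level after level on the same structures (the saddle point and the minima on both sides, from B3LYP-D3(BJ)/def2-SVP), the barrier in electronic energy above the separated molecules in the gas phase reads 14.8 kcal/mol at B3LYP-D3(BJ)/def2-SVP, 14.4 kcal/mol at B3LYP-D3(BJ)/6-31G(d), 14.9 kcal/mol at PBE0-D3(BJ)/def2-TZVP, 21.6 kcal/mol at ωB97X-D/def2-TZVP and 18.4 kcal/mol at ωB97M-V/def2-TZVP. Now we take the entries one at a time against the starting column. Going from B3LYP-D3(BJ)/def2-SVP to B3LYP-D3(BJ)/6-31G(d)//B3LYP-D3(BJ)/def2-SVP, in electronic energy in the gas phase, moves the barrier, counted from the separated molecules, by 0.4 kcal/mol: the two values count as about the same. Next along the row, going from B3LYP-D3(BJ)/def2-SVP to PBE0-D3(BJ)/def2-TZVP//B3LYP-D3(BJ)/def2-SVP, in electronic energy in the gas phase, moves the barrier, counted from the separated molecules, by 0.1 kcal/mol: the two values count as about the same. Then, for the third entry, going from B3LYP-D3(BJ)/def2-SVP to ωB97X-D/def2-TZVP//B3LYP-D3(BJ)/def2-SVP, in electronic energy in the gas phase, raises the barrier, counted from the separated molecules, by 6.8 kcal/mol.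

Two continuum models of each of two solvents remain to go up. At B3LYP-D3(BJ)/def2-SVP, in electronic energy, a conductor-like polarizable continuum model of acetonitrile in place of the gas phase raises the barrier, counted from the separated molecules, by 1.2 kcal/mol. Alongside it, at B3LYP-D3(BJ)/def2-SVP, in electronic energy, the SMD (solvation model based on density) continuum model of acetonitrile in place of the gas phase raises the barrier, counted from the separated molecules, by 1.6 kcal/mol. Moving to the other solvent, at B3LYP-D3(BJ)/def2-SVP, in electronic energy, a conductor-like polarizable continuum model of toluene in place of the gas phase moves the barrier, counted from the separated molecules, by 0.6 kcal/mol: the two values count as about the same. Its partner entry is this: at B3LYP-D3(BJ)/def2-SVP, in electronic energy, the SMD (solvation model based on density) continuum model of toluene in place of the gas phase raises the barrier, counted from the separated molecules, by 1.7 kcal/mol.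

Where does the step lead? The calculation gives a 0.3 kcal/mol reaction energy at B3LYP-D3(BJ)/def2-SVP in the gas phase, in electronic energy, between the minima at the two ends of the path. It also gives a -5.4 kcal/mol reaction energy at ωB97M-V/def2-TZVP//B3LYP-D3(BJ)/def2-SVP in the gas phase, in electronic energy, between the minima at the two ends of the path.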